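`C[C:3](C)=[N+:7]=[N-:9].C[N:6]=[CH2:4]`

Two methyl groups sit on C3, one methyl group sits on N6, and two hydrogens sit on C4 in `C[C:3](C)=[N+:7]=[N-:9].C[N:6]=[CH2:4]>>C[C:3]1(C)[N:7]=[N:9][N:6](C)[CH2:4]1`. The step drawn here, read from left to right, is a 1,3-dipolar cycloaddition of a diazo compound to an imine.

What does each molecule on the left bring? The diazo compound has C3 double-bonded to N7 and N7 double-bonded to the terminal N9, with a formal positive charge on N7 and a formal negative charge on N9. The imine has a methylene end, C4, double-bonded to N6.

What stands on the right? One neutral molecule, `C[N:6]1[CH2:4][C:3](C)(C)[N:7]=[N:9]1`, with a ring of five atoms in the order C3, N7, N9, N6, C4, and a double bond between N7 and N9.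

Which bonds are new? C3-C4 forms between the two carbons, and N9-N6 forms between the terminal nitrogen and the imine nitrogen.

Which bonds are gone? C3-N7 drops to a single bond. C4-N6 drops to a single bond. No pair of bonded atoms comes apart.

The comparison is of electronic energies in the gas phase; each reaction energy is taken between the separate, relaxed molecules of the two sides; one set of geometries, optimised at B3LYP-D3(BJ)/def2-SVP, serves both levels.

For this step the calculation gives a reaction energy of -32.2 kcal/mol at B3LYP-D3(BJ)/def2-SVP and of -35.9 kcal/mol at ωB97M-V/def2-TZVP: a shift of -3.7 kcal/mol.

Over 68 counted steps of this class, shifts run from -3.3 kcal/mol to -1.1 kcal/mol in eight cases of ten, with a median of -2.1 kcal/mol; this step is among those counted and lies under that span.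

As to a further step of the class, its reaction energy at B3LYP-D3(BJ)/def2-SVP less 2.1 kcal/mol stands for the one at ωB97M-V/def2-TZVP; 1.2 kcal/mol is the margin, as far as that span reaches from the median; what the margin covers is the shift's spread among the counted steps, not the error of either level.

On this step: -32.2 kcal/mol less 2.1 kcal/mol gives -34.3 kcal/mol; the calculation at ωB97M-V/def2-TZVP has -35.9 kcal/mol, 1.6 kcal/mol away, outside the margin.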